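`F/[CH:11]=[C:10](Cl)/[CH:9]=[CH:2]\[CH:1]=[CH:8]/[CH3:6]`

Start with what is drawn. C11, the carbon that ends up with the extra hydrogen, carries a fluorine and sits next to C10, which carries a chlorine. C6, the carbon that gives the hydrogen up, is the methyl carbon at the other end of the chain, and its neighbour C8 bears a single hydrogen. The step as drawn runs `F/[CH:11]=[C:10](Cl)/[CH:9]=[CH:2]\[CH:1]=[CH:8]/[CH3:6]>>F[CH2:11]/[C:10](Cl)=[CH:9]\[CH:2]=[CH:1]/[CH:8]=[CH2:6]`.

The step drawn here, read from left to right, is a [1,7]-sigmatropic hydrogen shift.

The drawing fixes the bookkeeping. H6-C6 breaks and H6-C11 forms. Along the chain the double bonds move over by one place: C6-C8, C1-C2 and C9-C10 each rise to a double bond, while C8-C1, C2-C9 and C10-C11 each drop to a single bond.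

A chemist deciding whether to trust a figure for this step has some plain questions. How high is the barrier? From which starting point is it counted? What happens to the figure when the same structures go through a different method? And where does the step end up relative to where it began?

A number needs a convention, and this one applies from here on: what follows is electronic energy at ωB97M-V/def2-TZVP on geometries from B3LYP-D3(BJ)/def2-SVP in the gas phase wherever nothing else is named, with each barrier counted from the reactant at its lowest located minimum. Counted that way, the step has a barrier of 29.0 kcal/mol in electronic energy above the reactant at its lowest located minimum at ωB97M-V/def2-TZVP//B3LYP-D3(BJ)/def2-SVP in the gas phase.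

This is one molecule rearranging, so the count involves no pair of partners. The path does have a minimum of its own at the reactant end, and that is a second place to start. Counted from there, the same saddle point carries a barrier of 27.3 kcal/mol in electronic energy above the minimum at the reactant end of the path at ωB97M-V/def2-TZVP//B3LYP-D3(BJ)/def2-SVP in the gas phase.

Now the method, with the structures left alone. The barrier in electronic energy above the reactant at its lowest located minimum in the gas phase, always with the saddle point and the minima on both sides as optimised at B3LYP-D3(BJ)/def2-SVP, comes to 21.8 kcal/mol at B3LYP-D3(BJ)/def2-SVP, 27.3 kcal/mol at M06-2X/6-31G(d), 27.4 kcal/mol at M06-2X/def2-TZVP, 26.9 kcal/mol at ωB97X-D/def2-TZVP and 29.0 kcal/mol at ωB97M-V/def2-TZVP.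

Each of these can also be set against the method that supplied the geometries. In the first comparison, going from B3LYP-D3(BJ)/def2-SVP to M06-2X/6-31G(d)//B3LYP-D3(BJ)/def2-SVP, in electronic energy in the gas phase, raises the barrier, counted from the reactant at its lowest located minimum, by 5.5 kcal/mol. In the second, going from B3LYP-D3(BJ)/def2-SVP to M06-2X/def2-TZVP//B3LYP-D3(BJ)/def2-SVP, in electronic energy in the gas phase, raises the barrier, counted from the reactant at its lowest located minimum, by 5.6 kcal/mol. In the third, going from B3LYP-D3(BJ)/def2-SVP to ωB97X-D/def2-TZVP//B3LYP-D3(BJ)/def2-SVP, in electronic energy in the gas phase, raises the barrier, counted from the reactant at its lowest located minimum, by 5.1 kcal/mol.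

That leaves the question of where the step leads. The path ends with a reaction energy in electronic energy between the minima at the two ends of the path at B3LYP-D3(BJ)/def2-SVP in the gas phase that comes to 3.4 kcal/mol. The calculation also has a reaction energy in electronic energy between the minima at the two ends of the path at ωB97M-V/def2-TZVP//B3LYP-D3(BJ)/def2-SVP in the gas phase that comes to 2.7 kcal/mol.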